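A: The ring in which the bonds change has six atoms at the saddle point, arranged in a chair, and the reaction that passes through it is `CC(C)(C)O[C:5]([CH2:9][CH2:4][CH:7]=[CH2:6])=[CH2:3]>>CC(C)(C)O[C:5](=[CH2:9])[CH2:3][CH2:6][CH:7]=[CH2:4]`.

B: Take me round the reactant, atom by atom. Where does the chain start?

A: At C3, the methylene end of the double bond between C3 and C5. C5 also carries the oxygen with its tert-butyl group. From C5 the chain runs through C9 and C4 to C7, and C7 is double-bonded to the methylene end C6.

B: So there are two carbon-carbon double bonds, with the two methylene carbons C9 and C4 between them. What happens at the ends of that chain?

A: The ends are C3 and C6, and C6-C3 forms. One bond forms and one breaks: C4-C9, the single bond between the two methylene carbons, is lost.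

B: The double bonds have to move, then. Where do they go?

A: C5-C3 drops to a single bond and C9-C5 rises to a double bond. Likewise, C6-C7 drops to a single bond and C7-C4 rises to a double bond.

B: What does that leave us with?

A: The labelled product is `CC(C)(C)O[C:5](=[CH2:9])[CH2:3][CH2:6][CH:7]=[CH2:4]`, and its plain structure is `C=CCCC(=C)OC(C)(C)C`, the same string as the reactant `C=CCCC(=C)OC(C)(C)C`. So the step gives back the same compound, with C9 as the methylene end on C5 and C4 as the methylene end on C7.

B: How high is the barrier on the way through that chair?

A: No structure was relaxed in a solvent: each number there rests on single points at the gas-phase geometries and is set against the gas phase; energies are electronic, at B3LYP-D3(BJ)/def2-SVP, the barrier counted from the minimum at the reactant end of the path; 0.5 kcal/mol or less counts as about the same. The calculation finds a barrier of 35.3 kcal/mol in the gas phase.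

B: The oxygen stays on C5 throughout the step.

A: In the conductor-like model acetonitrile raises the barrier by 0.1 kcal/mol and toluene raises it by 0.1 kcal/mol: both count as about the same as in the gas phase.

B: Of the reacting atoms, C5 alone bears a group other than hydrogen.

A: In SMD acetonitrile lowers the barrier by 0.1 kcal/mol and toluene lowers it by 0.3 kcal/mol: both count as about the same as in the gas phase.

B: C7 carries one hydrogen on both sides of the arrow.

A: For each solvent the two continuum models, the conductor-like one and SMD, give barriers within 0.5 kcal/mol of each other.

B: By charge is meant the IAO charge.

A: The labelled atoms are the six carbons C3, C5, C9, C4, C7 and C6 of the chain as drawn: C6-C3 forms, C4-C9 breaks, C7-C4 and C9-C5 rise to double bonds, and C6-C7 and C5-C3 drop to single bonds.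

B: Signs aside, the labelled atoms bear about as much charge at the transition state as at the reactant end of the path. Take 100 steps computed alike whose labelled atoms bear about as much charge, signs aside, at the transition state: acetonitrile in the conductor-like model lowers the barrier in 51 of them, leaves it about the same in 33 and raises it in 16; this step is among the 33 with about the same barrier; in SMD acetonitrile leaves this step's barrier about the same.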